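What does it take to split `O=[c:1]1[o:6][c:9](-c2cccc(-c3cccc(Cl)c3)c2)[n:3][s:2]1>>O=[C:1]=[O:6].Clc1cccc(-c2cccc([C:9]#[N+:3][S-:2])c2)c1` into its two fragments, and how high is the barrier for that step?

Start with the bonds. Two have to break, C9-O6 and S2-C1, and none has to be made between atoms that were apart. That short list already tells you the fragments, so let us read it against the structures. Look at the reactant, `O=[c:1]1[o:6][c:9](-c2cccc(-c3cccc(Cl)c3)c2)[n:3][s:2]1`. A five-membered ring runs from C1 to O6, on to C9, N3 and S2, and back to C1. C1 carries the carbonyl oxygen outside the ring. C9 carries the biaryl group, a benzene ring joined at its meta position to a second benzene ring, which has a chlorine at its own meta position. None of the bonds in that group stands on the list of changes.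

Now cut C9-O6 and S2-C1 and the ring falls into two parts. O6 stays bonded to C1, and N3 stays bonded to C9. One part holds C1, the carbonyl oxygen and O6. That is carbon dioxide, `O=[C:1]=[O:6]`, in which C1-O6 rises to a double bond. The other part holds C9, N3 and S2 as an open chain, with the biaryl group still on C9. That is a nitrile sulfide, `[S-:2][N+:3]#[C:9]c1cccc(-c2cccc(Cl)c2)c1`. In the ring, C9-N3 is drawn as a double bond; in this product C9-N3 rises to a triple bond. N3 now bears a formal positive charge and S2 a formal negative charge. One reactant has become two molecules, and what remains to ask is what the passage over the saddle point costs.

Each number in a solvent rests on single points at the gas-phase geometries, in electronic energy at B3LYP-D3(BJ)/def2-SVP, and is set against the gas phase; the barrier is counted from the minimum at the reactant end of the path; up to 0.5 kcal/mol counts as about the same. For this step the calculation finds a barrier of 33.8 kcal/mol in the gas phase. Acetonitrile lowers the barrier by 1.2 kcal/mol in the conductor-like model and lowers it by 1.6 kcal/mol in SMD. Toluene lowers the barrier by 0.6 kcal/mol in the conductor-like model and lowers it by 0.9 kcal/mol in SMD. Acetonitrile leaves the barrier 0.6 kcal/mol below where toluene leaves it, both in the conductor-like model. The charges are IAO charges. The labelled atoms are the ring atoms of the reactant as drawn, C1, O6, C9, N3 and S2: at them C9-O6 and S2-C1 break, C9-N3 rises to a triple bond and C1-O6 rises to a double bond. Signs aside, the labelled atoms bear 0.21 e less charge at the transition state than at the reactant end of the path. In every 100 steps computed alike whose labelled atoms bear over 0.10 e less charge, signs aside, at the transition state, acetonitrile in the conductor-like model lowers the barrier in 31, raises it in 34 and leaves it about the same in 35: this step belongs to the 31 with the lower barrier; in SMD acetonitrile lowers this step's barrier. This step's gas-phase barrier is better taken from ωB97M-V/def2-TZVP, which on the same geometries gives 41.4 kcal/mol.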